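Ring of six reacting atoms at the saddle point, where every changing bond of this step lies: `C=[C:3]=[CH:8][CH:5](N)[CH2:7][CH3:4]>>C=[CH:3]/[CH:8]=[CH:5]\N.[CH2:4]=[CH2:7]`. The class of this step gathers steps that start from one molecule, drawn from two public data sets and recomputed at one level, in each of which, as here, a carbon-hydrogen bond forms, a carbon-carbon bond breaks, a carbon-hydrogen bond breaks, two carbon-carbon single bonds become double bonds and a carbon-carbon double bond becomes a single bond. The sorting looks at the changing bonds and at which of them share an atom, at nothing beyond in the molecule; the members hold up to 10 non-hydrogen atoms.

The reactant `C=[C:3]=[CH:8][CH:5](N)[CH2:7][CH3:4]` is one open-chain molecule, an allene. Its central carbon C3 carries double bonds to a terminal methylene and to C8. C8 bears one hydrogen and is joined to C5. C5 is the branch point: it bears the amino group, one hydrogen and an ethyl group, with C7 as the methylene carbon of that group and C4 as its methyl carbon. H4 is one of the three hydrogens on C4. C4-H4 breaks and C3-H4 forms. C5-C7 breaks, and this cuts the molecule in two. C7-C4 rises to a double bond, which gives ethene, `[CH2:4]=[CH2:7]`. C5-C8 rises to a double bond and C8-C3 drops to a single bond. The other product is the diene `C=[CH:3]/[CH:8]=[CH:5]\N`: C3 now bears the former H4, and the amino group on C5 stands cis to C3 across the new double bond.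

Both barriers count from the minimum at the reactant end of the path, at B3LYP-D3(BJ)/def2-SVP in the gas phase, with geometries and harmonic frequencies of that level; in this class one molecule passes through the saddle point. To the electronic barrier is added the change in zero-point energy, the energy that a molecule's vibrations keep even at absolute zero. This step's barrier goes from 51.5 kcal/mol in electronic energy to 47.0 kcal/mol with zero-point energy: by -4.5 kcal/mol. In the 41 steps counted for this class the median correction is -4.3 kcal/mol, four in five from -5.2 kcal/mol to -3.6 kcal/mol; this step's correction lies inside that range. A margin of 0.9 kcal/mol around the electronic barrier less 4.3 kcal/mol took in at least four in five of these steps: keep it for a further step. Here: 47.2 kcal/mol with the median correction, 47.0 kcal/mol by the calculation: 0.2 kcal/mol apart, inside the margin. B3LYP-D3(BJ)/def2-SVP puts this step's electronic barrier too low: on the same geometries ωB97M-V/def2-TZVP gives 58.6 kcal/mol.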